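`O=[C:2]1[CH2:6][C@@:8](c2cc(F)cc(F)c2)(C(F)(F)F)[O:9]1`

The reaction as drawn puts a trifluoromethyl group and a difluorophenyl group on one ring carbon, C8, with a methylene carbon, C6, right next to it: `O=[C:2]1[CH2:6][C@@:8](c2cc(F)cc(F)c2)(C(F)(F)F)[O:9]1>>O=[C:2]=[O:9].Fc1cc(F)cc([C:8](C(F)(F)F)=[CH2:6])c1`. As drawn, from left to right, this step is a loss of carbon dioxide from a beta-lactone ([2+2] cycloreversion to an alkene). Four atoms make up the ring of the reactant: the carbonyl carbon C2, the methylene carbon C6, C8 and the ring oxygen O9. C2 also carries the carbonyl oxygen, which stands outside the ring and has no label. With O9, C6 and its two groups, C8 has four different partners, and the drawing gives this stereocentre one fixed configuration. The two fluorines on the phenyl ring stand meta to the carbon that is bonded to C8. Two bonds break, C6-C2 and C8-O9, and these two bonds share no atom. The O9-C2 bond rises to a double bond. With the carbonyl oxygen already on C2, that makes carbon dioxide, `O=[C:2]=[O:9]`, with C2 at its centre. The C6-C8 bond rises to a double bond as well, and this gives the alkene `[CH2:6]=[C:8](c1cc(F)cc(F)c1)C(F)(F)F`. C6 is its methylene end, and C8 is its other alkene carbon, with the trifluoromethyl group and the difluorophenyl group on it. C8 has three partners in this product and is no longer a stereocentre. One level serves throughout, B3LYP-D3(BJ)/def2-SVP, and the energies are electronic; every structure stays as optimised in the gas phase; a solvent model changes the energy alone; every barrier is taken from the reactant at its lowest located minimum. For this step the calculation gives a barrier of 39.3 kcal/mol in the gas phase and of 37.7 kcal/mol in a conductor-like polarizable continuum model of toluene; that makes a shift of -1.6 kcal/mol. In the class as counted, 172 steps, the same change of medium shifts the barrier by -2.1 kcal/mol in the median, and by -3.5 kcal/mol to -0.3 kcal/mol in eight of ten; this step is one of the counted; it lies within that span. If a further step of this class is in question, to get the barrier in the conductor-like model of toluene, take 2.1 kcal/mol off the one in the gas phase; the margin on that is 1.8 kcal/mol, the farthest that the span runs from its median; the margin speaks of the shift alone and leaves open whether the continuum model is right; with 1.8 kcal/mol of margin on 2.1 kcal/mol, eight cases of ten share the sign of the shift, while its size runs from -3.5 kcal/mol to -0.3 kcal/mol. With this step's own numbers the rule reads 39.3 kcal/mol less 2.1 kcal/mol, or 37.2 kcal/mol, beside 37.7 kcal/mol computed in the conductor-like model of toluene; the two lie 0.5 kcal/mol apart, inside the margin; with nothing taken off the gap would be 1.6 kcal/mol. On the same geometries the more reliable ωB97M-V/def2-TZVP gives this step a gas-phase barrier of 47.4 kcal/mol.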